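The bonds to be made and broken, with their atom labels, stand in this reaction: `CN(C)[CH2:4][CH:1]=O>>CN(C)[CH:4]=[C:1]=O.[H][H]`. The steps of its class are taken from two public data sets and computed anew: those in which the same pattern of bonds between the same elements forms, breaks and changes in order. H4-H1 is the bond to make, and C4-H4 and C1-H1 are the two to break. The starting material is a small amino aldehyde: acetaldehyde with a dimethylamino group on the carbon next to the carbonyl carbon. C1 is the aldehyde carbon. It bears the oxygen through a double bond, the hydrogen H1, and C4. C4 is the methylene carbon. It bears the amine nitrogen, the hydrogen H4, a second hydrogen with no label, and C1. The nitrogen carries two methyl groups, and no bond to it changes as drawn. The carbon-oxygen double bond is also drawn the same on both sides of the arrow. One hydrogen comes from each of the two bonded carbons, and the pair leaves as a hydrogen molecule. No other reagent appears in the step: one molecule goes in and two come out. At the saddle point the reacting atoms form a ring of four atoms: C4, H4, H1 and C1. C4-C1 rises to a double bond in the same step. The organic product is a ketene carrying a dimethylamino group: C1 now bears the oxygen and C4, with a double bond to each, and C4 bears the nitrogen and the unnamed hydrogen. Geometries from B3LYP-D3(BJ)/def2-SVP; on them electronic energies in the gas phase, barriers from the minimum at the reactant end of the path. Between M06-2X/def2-TZVP and ωB97M-V/def2-TZVP this step's barrier moves by -0.6 kcal/mol: from 83.3 kcal/mol to 82.7 kcal/mol. Its class, 89 steps computed alike, has a median of -0.5 kcal/mol for that change, with eight of ten from -2.1 kcal/mol to +0.2 kcal/mol: this step lies inside that span. A small median move, -0.5 kcal/mol: what counts on a next step of this class computed alike is the allowance, 1.6 kcal/mol around the barrier at M06-2X/def2-TZVP with the median added: it held in eight of ten or more of these steps. On this step itself 83.3 kcal/mol with the median added gives 82.8 kcal/mol, 0.1 kcal/mol from the 82.7 kcal/mol at ωB97M-V/def2-TZVP: within that allowance; without the median added the miss is 0.6 kcal/mol; this step is itself among the 89 steps counted.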